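`CC(=O)N(C)c1ccc[c:9]([C:2](=O)[N:6]=[N+:7]=[N-:8])c1`

The reacting atoms sit in one substituent of a benzene ring. Ring carbon C9 carries the carbonyl carbon C2, and C2 holds a doubly bonded oxygen and the azide chain N6-N7-N8, attached through N6. As drawn, N7 carries a formal positive charge and N8 a formal negative charge. One ring carbon separates C9 from the ring carbon that bears the second substituent, an amide nitrogen with a methyl group and an acetyl group. This amide group is drawn alike on both sides of the arrow. The step as drawn is `CC(=O)N(C)c1ccc[c:9]([C:2](=O)[N:6]=[N+:7]=[N-:8])c1>>CC(=O)N(C)c1ccc[c:9]([N:6]=[C:2]=O)c1.[N:7]#[N:8]`. As drawn, from left to right, this step is a Curtius rearrangement.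

Reading the two sides against each other, one bond forms and two break: C9-N6 forms, C9-C2 breaks and N6-N7 breaks. The ring moves from C2 to N6. C2 keeps its oxygen, and C2-N6 rises to a double bond. N7 and N8 leave as `N#N`, and the remaining fragment is `CC(=O)N(C)c1cccc(N=C=O)c1`.

What remains open cannot be read off the drawing. How high is the saddle point of this step? How far does that height move when another level of theory is applied to the same geometries? What does a surrounding continuum change, and where does the step end in energy?

The height needs a convention before any number can stand. Barriers are counted from the reactant at its lowest located minimum; unless something else is named they are given in electronic energy, in the gas phase, at ωB97M-V/def2-TZVP//B3LYP-D3(BJ)/def2-SVP. On that footing, the step has a barrier of 31.7 kcal/mol in electronic energy above the reactant at its lowest located minimum at ωB97M-V/def2-TZVP//B3LYP-D3(BJ)/def2-SVP in the gas phase.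

With every atom held in place, the energy can be taken again by other methods. On the geometries optimised at B3LYP-D3(BJ)/def2-SVP, the saddle point's and those of the minima on both sides, the barrier in electronic energy above the reactant at its lowest located minimum in the gas phase comes to 40.9 kcal/mol at B3LYP-D3(BJ)/def2-SVP, 37.7 kcal/mol at M06-2X/6-31G(d), 35.6 kcal/mol at ωB97X-D/6-311+G(d,p), 43.2 kcal/mol at ωB97X-D/def2-SVP and 31.7 kcal/mol at ωB97M-V/def2-TZVP. Each of these figures can also be read as a shift from the level that produced the geometries. Set against B3LYP-D3(BJ)/def2-SVP, M06-2X/6-31G(d)//B3LYP-D3(BJ)/def2-SVP lowers the barrier, counted from the reactant at its lowest located minimum, by 3.1 kcal/mol, both in electronic energy in the gas phase. Likewise, set against B3LYP-D3(BJ)/def2-SVP, ωB97X-D/6-311+G(d,p)//B3LYP-D3(BJ)/def2-SVP lowers the barrier, counted from the reactant at its lowest located minimum, by 5.3 kcal/mol, both in electronic energy in the gas phase. Finally among the levels, set against B3LYP-D3(BJ)/def2-SVP, ωB97X-D/def2-SVP//B3LYP-D3(BJ)/def2-SVP raises the barrier, counted from the reactant at its lowest located minimum, by 2.3 kcal/mol, both in electronic energy in the gas phase.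

The medium comes last. Going from the gas phase to a conductor-like polarizable continuum model of acetonitrile at B3LYP-D3(BJ)/def2-SVP, in electronic energy, lowers the barrier, counted from the reactant at its lowest located minimum, by 2.2 kcal/mol, and going from the gas phase to the SMD (solvation model based on density) continuum model of acetonitrile at B3LYP-D3(BJ)/def2-SVP, in electronic energy, lowers the barrier, counted from the reactant at its lowest located minimum, by 1.7 kcal/mol. For the other solvent, going from the gas phase to a conductor-like polarizable continuum model of toluene at B3LYP-D3(BJ)/def2-SVP, in electronic energy, lowers the barrier, counted from the reactant at its lowest located minimum, by 1.2 kcal/mol, and going from the gas phase to the SMD (solvation model based on density) continuum model of toluene at B3LYP-D3(BJ)/def2-SVP, in electronic energy, moves the barrier, counted from the reactant at its lowest located minimum, by 0.7 kcal/mol, which counts as about the same.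

Where does the step lead? The path shows a -46.9 kcal/mol reaction energy in electronic energy between the minima at the two ends of the path at B3LYP-D3(BJ)/def2-SVP in the gas phase. The step ends in a -54.7 kcal/mol reaction energy in electronic energy between the minima at the two ends of the path at ωB97M-V/def2-TZVP//B3LYP-D3(BJ)/def2-SVP in the gas phase.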